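Start with what hangs on the reacting atoms. The nitrone `C=C/[CH:2]=[N+:3](/C)[O-:7]` has C2 bearing one hydrogen and a vinyl group. C2 is double-bonded to N3, which bears a methyl group, a formal positive charge and O7, with its formal negative charge. The alkyne `c1cc(C[C:9]#[CH:5])co1` has two different ends: C5 is the bare end, with its one hydrogen, and C9 bears a methylene group that leads to a furan ring.

The nitrone offers C2 and O7 to the alkyne, and the alkyne has two ends to offer back, so there are two ways to pair them up. On the substituted carbon at carbon path, `C=C/[CH:2]=[N+:3](/C)[O-:7].c1cc(C[C:9]#[CH:5])co1>>C=C[C@@H:2]1[N:3](C)[O:7][CH:5]=[C:9]1Cc1ccoc1`, C2-C9 forms and O7-C5 forms. On the substituted carbon at oxygen path, `C=C/[CH:2]=[N+:3](/C)[O-:7].c1cc(C[C:9]#[CH:5])co1>>C=C[C@H:2]1[N:3](C)[O:7][C:9](Cc2ccoc2)=[CH:5]1`, C2-C5 forms and O7-C9 forms. The products are `C=C[C@H:2]1[C:9](Cc2ccoc2)=[CH:5][O:7][N:3]1C` and `C=C[C@@H:2]1[CH:5]=[C:9](Cc2ccoc2)[O:7][N:3]1C`, in that order. Each is a ring of five atoms holding C2, N3, O7 and both alkyne carbons. On either path C2-N3 drops to a single bond, and the alkyne's triple bond ends up a double bond. The vinyl-bearing C2 is bonded directly to the methylene-bearing C9 in the carbon-at-carbon product, whereas C5 stands between those two atoms in the other product, with C9 bonded to O7.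

Four questions are open for anyone holding this drawing. How far have the new bonds come at each transition state? On the carbon-at-carbon path, does one new bond run ahead of the other? How high is each barrier? And where do the two transition states differ in the way charge sits on the atoms?

Both transition states have the reacting atoms in a ring of five atoms. Now the new bonds. By bond order is meant the Wiberg bond order in the IAO basis, by charge the IAO charge, at B3LYP-D3(BJ)/def2-SVP. C2-C9 stands at 33% of its change in bond order at the transition state of the substituted carbon at carbon path, and O7-C5 stands at 35% of its change in bond order. Which of that pair runs in front? At the transition state of the substituted carbon at carbon path, O7-C5 and C2-C9 are about equally far along. The other pairing has its own two new bonds: C2-C5 stands at 34% of its change in bond order at the transition state of the substituted carbon at oxygen path, and O7-C9 stands at 31% of its change in bond order. As for the position of the saddle point along the reaction, the transition state is early in both paths.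

Now the height of the two barriers. Unless the sentence names something else, read every energy as electronic energy at ωB97M-V/def2-TZVP on geometries from B3LYP-D3(BJ)/def2-SVP in the gas phase and every barrier as measured from the separated molecules. Read side by side, the barrier in electronic energy above the separated molecules at ωB97M-V/def2-TZVP//B3LYP-D3(BJ)/def2-SVP in the gas phase on the substituted carbon at carbon path, 13.3 kcal/mol, and that on the substituted carbon at oxygen path, 13.7 kcal/mol, are about the same. For the gap itself, the barrier in electronic energy above the separated molecules at ωB97M-V/def2-TZVP//B3LYP-D3(BJ)/def2-SVP in the gas phase of the substituted carbon at oxygen path and that of the substituted carbon at carbon path lie 0.4 kcal/mol apart, which counts as about the same. On the two paths as rivals, the substituted carbon at carbon path and the substituted carbon at oxygen path lie too close to name a winner.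

With the barriers placed, the transition states themselves deserve a look, atom by atom. C2 bonds to an alkyne carbon on both paths. What charge does it carry in each? The charge on C2 at the transition state of the substituted carbon at carbon path, -0.04 e, and that at the transition state of the substituted carbon at oxygen path, -0.03 e, are about the same. O7 also bonds to an alkyne carbon on both paths, C5 on one and C9 on the other. And its charge? The charge on O7 at the transition state of the substituted carbon at oxygen path, -0.44 e, is more negative than that at the transition state of the substituted carbon at carbon path, -0.41 e. That leaves the two alkyne carbons, the atoms that swap partners between the paths. With C9 bonding to C2, the transition state shows a charge of -0.09 e on C9 at the transition state of the substituted carbon at carbon path and a charge of -0.15 e on C5. With C5 bonding to C2, the transition state shows a charge of -0.28 e on C5 at the transition state of the substituted carbon at oxygen path and a charge of 0.04 e on C9.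

The two ring products are the next thing to compare. The reaction energy in electronic energy between the separate, relaxed molecules of the two sides at ωB97M-V/def2-TZVP//B3LYP-D3(BJ)/def2-SVP in the gas phase on the substituted carbon at carbon path, -46.4 kcal/mol, is higher than that on the substituted carbon at oxygen path, -48.1 kcal/mol. Back to the barriers for one last reading, from the method that supplied the geometries. The barrier in electronic energy above the separated molecules at B3LYP-D3(BJ)/def2-SVP in the gas phase on the substituted carbon at oxygen path, 10.2 kcal/mol, is higher than that on the substituted carbon at carbon path, 9.1 kcal/mol.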